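Take the reaction as drawn: `C/[CH:6]=[CH:7]/[CH:8]=[CH2:3].FC(F)[CH:2]=[O:9]>>C[C@H:6]1[CH:7]=[CH:8][CH2:3][C@@H:2](C(F)F)[O:9]1`. C6, at one end of the diene, carries a methyl group, and C3, at the other end, is a plain methylene end with no substituent. The inner carbons C7 and C8 each carry one hydrogen. On the other partner, C2 is the aldehyde carbon, holding a hydrogen and the difluoromethyl group, and O9 is the aldehyde oxygen. Two bonds form, C3-C2 and C6-O9. C2-O9 drops to a single bond, as do C7-C6 and C3-C8, while C8-C7 rises to a double bond. The product is a six-membered ring containing one oxygen, with the methyl group and the difluoromethyl group on the two ring carbons next to that oxygen. The step drawn here, read from left to right, is a hetero-Diels-Alder reaction of a diene with a heterodienophile. The saddle point discussed here is the endo one, and its reacting atoms form a ring of six.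

How high is the barrier to this ring, and what exactly is that number counted from? Does it move when the method changes, and when a solvent is put around the molecules?

To answer in numbers, what follows is electronic energy at ωB97M-V/def2-TZVP on geometries from B3LYP-D3(BJ)/def2-SVP in the gas phase, with each barrier counted from the separated molecules, wherever nothing else is named. On that footing the step has a barrier of 15.9 kcal/mol above the separated molecules, in electronic energy at ωB97M-V/def2-TZVP//B3LYP-D3(BJ)/def2-SVP in the gas phase.

The two partners also form a complex at the reactant end of the path, and that gives a second place to start the count. From that start the step has a barrier of 17.3 kcal/mol above the complex of the two partners, in electronic energy at ωB97M-V/def2-TZVP//B3LYP-D3(BJ)/def2-SVP in the gas phase. How far apart are the two starting points with the method that made the geometries? Counted from the complex of the two partners the barrier in electronic energy at B3LYP-D3(BJ)/def2-SVP in the gas phase is 3.3 kcal/mol higher than counted from the separated molecules. Keep basis-set superposition in mind: with a double-zeta basis, partners that sit close use each other's basis functions, so the complex and the saddle point both come out a few kcal/mol too low relative to the separated molecules.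

Now keep the structures and change only the method used for their energies. The barrier in electronic energy above the separated molecules in the gas phase, always with the saddle point and the minima on both sides as optimised at B3LYP-D3(BJ)/def2-SVP, comes to 10.5 kcal/mol at B3LYP-D3(BJ)/def2-SVP, 9.9 kcal/mol at B3LYP-D3(BJ)/6-31G(d), 15.4 kcal/mol at ωB97X-D/6-311+G(d,p), 13.7 kcal/mol at ωB97X-D/def2-SVP and 15.9 kcal/mol at ωB97M-V/def2-TZVP. Take each method in turn against the one that made the geometries. In electronic energy in the gas phase, the change from B3LYP-D3(BJ)/def2-SVP to B3LYP-D3(BJ)/6-31G(d)//B3LYP-D3(BJ)/def2-SVP moves the barrier, counted from the separated molecules, by 0.6 kcal/mol: the two values count as about the same. Keeping the basis set of the geometries, in electronic energy in the gas phase, the change from B3LYP-D3(BJ)/def2-SVP to ωB97X-D/def2-SVP//B3LYP-D3(BJ)/def2-SVP raises the barrier, counted from the separated molecules, by 3.2 kcal/mol. Then, in electronic energy in the gas phase, the change from B3LYP-D3(BJ)/def2-SVP to ωB97X-D/6-311+G(d,p)//B3LYP-D3(BJ)/def2-SVP raises the barrier, counted from the separated molecules, by 4.9 kcal/mol.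

What happens once a solvent surrounds the reacting pair? At B3LYP-D3(BJ)/def2-SVP, in electronic energy, a conductor-like polarizable continuum model of acetonitrile in place of the gas phase moves the barrier, counted from the separated molecules, by 0.2 kcal/mol: the two values count as about the same. With the second model of that solvent, at B3LYP-D3(BJ)/def2-SVP, in electronic energy, the SMD (solvation model based on density) continuum model of acetonitrile in place of the gas phase moves the barrier, counted from the separated molecules, by 0.3 kcal/mol: the two values count as about the same. Then comes the other solvent. At B3LYP-D3(BJ)/def2-SVP, in electronic energy, a conductor-like polarizable continuum model of toluene in place of the gas phase moves the barrier, counted from the separated molecules, by 0.1 kcal/mol: the two values count as about the same. Its second model completes the comparison: at B3LYP-D3(BJ)/def2-SVP, in electronic energy, the SMD (solvation model based on density) continuum model of toluene in place of the gas phase moves the barrier, counted from the separated molecules, by 0.0 kcal/mol: the two values count as about the same.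

Where does the step lead once the ring has closed? The path has a -30.7 kcal/mol reaction energy between the minima at the two ends of the path, in electronic energy at ωB97M-V/def2-TZVP//B3LYP-D3(BJ)/def2-SVP in the gas phase. The step shows a -28.8 kcal/mol reaction energy between the minima at the two ends of the path, in electronic energy at B3LYP-D3(BJ)/def2-SVP in the gas phase.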